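The bonds that have to be made and broken stand in the labelled reaction `N[C@@H:5]([CH2:9]O)[CH2:6][CH:4]=O>>N[CH:5]=[CH2:6].O=[CH:4][CH2:9]O`: C9-C4 forms, while C5-C9 and C6-C4 break. Steps of two public data sets, computed anew, with the same pattern of forming, breaking and order-changing bonds between the same elements make up its class.

The reactant, `N[C@@H:5]([CH2:9]O)[CH2:6][CH:4]=O`, is an open chain of four carbons, running C4, C6, C5, C9. C4 is the aldehyde carbon at one end of the chain and bears the carbonyl oxygen and one hydrogen. C6 is a methylene group between C4 and C5. C5 is the stereocentre of the molecule and bears the amino group, one hydrogen, C6 and C9. C9 is the methylene carbon at the other end of the chain and bears the hydroxyl group. The chain comes apart into two molecules as C5-C9 and C6-C4 break.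

C5-C6 rises to a double bond, which gives `[CH2:6]=[CH:5]N`, a vinylamine: C5 still bears the amino group and one hydrogen but is a stereocentre no more, and C6 is now a terminal methylene carbon. The new bond C9-C4 gives `O=[CH:4][CH2:9]O`, in which the aldehyde carbon C4 bears C9 in the place of C6, and C9 bears its hydroxyl group as in the reactant. Every hydrogen stays on the carbon that bears it in the reactant. At the saddle point, the reacting atoms C4, C5, C6 and C9 form a ring of four atoms.

Electronic energies in the gas phase, barriers from the minimum at the reactant end of the path; both levels on geometries from B3LYP-D3(BJ)/def2-SVP. This step's barrier is 73.3 kcal/mol at M06-2X/def2-TZVP and 74.2 kcal/mol at ωB97M-V/def2-TZVP: it moves by +0.9 kcal/mol. For that change the class's median is +0.6 kcal/mol over 413 steps computed alike; eight of ten lie between -0.9 kcal/mol and +1.7 kcal/mol; this step lies inside that span. The barrier at M06-2X/def2-TZVP with the class's median added came within 1.5 kcal/mol of the barrier at ωB97M-V/def2-TZVP in eight of ten or more of these steps: allow for as much on a next step of the class. This step's own sum, 73.9 kcal/mol, misses its barrier at ωB97M-V/def2-TZVP by 0.3 kcal/mol: within the allowance; with nothing added the two barriers lie 0.9 kcal/mol apart; this step is one of the 413 steps counted.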